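`C1[C:4](=[O:5])N[CH2:3][CH:1]=[CH:2]1`

Question: how does the transfer of H3 from C3 to O5 in the lactam `O=C1CC=CCN1` run along its path, where does the transition state lie, and how high is the barrier?

Start with the drawn structures. The reactant `C1[C:4](=[O:5])N[CH2:3][CH:1]=[CH:2]1` is a six-membered ring. C3 carries H3 and is joined on one side to the ring nitrogen and on the other side to C1, which is drawn with a double bond to C2. The nitrogen is in turn joined to C4, the carbonyl carbon, and C4 carries O5. In the product `C1[C+:4]([OH:5])N[CH-:3][CH:1]=[CH:2]1` the hydrogen stands on the oxygen, C4 is drawn with a positive formal charge and C3 with a negative one. The bond C3-H3 breaks. The bond O5-H3 forms. The bond O5-C4 drops to a single bond.

What would one expect from these structures alone? The forecaster reasoned that H3 is only weakly acidic and that O5 should be a poor base until the carbonyl group has given up part of its double-bond character. It reasoned that the charge-separated product should lie high above the closed-shell amide, so the transition state was expected to be late. The forecaster pictured the hydrogen passing over one saddle, so the path should run in a single stage. The forecaster thought that in migrations of this type the bond to carbon would stretch before the bond to oxygen contracts, so that C3-H3 would change before O5-H3. From the cyclic arrangement at the saddle, the weak acidity and the costly product, the forecaster expected a large barrier.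

Now the path itself, from the reactant end. Two conventions come before any number: barriers are counted from the minimum at the reactant end of the path; unless something else is named they are given in electronic energy, in the gas phase, at B3LYP-D3(BJ)/def2-SVP, and the bond orders are of Wiberg's kind, in the IAO basis.

The place to look on the climb is the hydrogen between its two partners: at 22% of the stretch of the path in which the bonds change the electronic energy at B3LYP-D3(BJ)/def2-SVP in the gas phase is 81.3 kcal/mol above the minimum at the reactant end of the path, with O5-H3 at 1.47 Å (bond order 0.24), C3-H3 at 1.49 Å (0.64). Next comes the question of where the top stands, and the transition state lies at 36% of the stretch of the path in which the bonds change. The climb to that point amounts to a barrier in electronic energy above the minimum at the reactant end of the path at B3LYP-D3(BJ)/def2-SVP in the gas phase that comes to 90.9 kcal/mol. A single-point energy on the same geometries yields a barrier in electronic energy above the minimum at the reactant end of the path at ωB97M-V/def2-TZVP//B3LYP-D3(BJ)/def2-SVP in the gas phase that comes to 93.3 kcal/mol. On the height, the blind forecast of 60.0 kcal/mol for the barrier in electronic energy above the minimum at the reactant end of the path at B3LYP-D3(BJ)/def2-SVP in the gas phase came out 30.9 kcal/mol too low.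

Beyond the saddle the thing to watch is what remains between H3 and the carbon it left: at 52% of the stretch of the path in which the bonds change the electronic energy at B3LYP-D3(BJ)/def2-SVP in the gas phase is 87.3 kcal/mol above the minimum at the reactant end of the path, with O5-H3 at 1.04 Å (bond order 0.71), C3-H3 at 1.98 Å (0.15).

Do the two bonds to H3 change one after the other? In the calculation C3-H3 reaches half of its change at 31% of the stretch of the path in which the bonds change, and O5-H3 reaches half of its change at 32% of that stretch. Concerning the sequence, the blind forecast that C3-H3 would change before O5-H3 along the path does not hold: along the path C3-H3 and O5-H3 change together. The forecast that the path would run in one stage holds: the path has a single stage. As to the position of the saddle, the forecast that the transition state would be late holds: judged by how far the bond changes have come, the transition state is late.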